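`C[C:8](=[O:4])/[CH:9]=[C:2](/c1ccccn1)[CH3:6]>>C/[C:8]([OH:4])=[CH:9]/[C:2](c1ccccn1)=[CH2:6]`

`CO/[C:2]([CH3:6])=[CH:9]/[C:8](C)=[O:4]>>CO[C:2](=[CH2:6])/[CH:9]=[C:8](/C)[OH:4]`

Taken from left to right as drawn, the one reaction is a [1,5] sigmatropic shift of hydrogen from a methyl group, cis to the carbonyl group, to the oxygen of an enone or enal, giving a dienol and so is the other.

Both reactions share one set of reacting atoms: the carbonyl carbon C8 with its oxygen O4, the alkene carbons C9 and C2, the methyl carbon C6 on C2, and the hydrogen H6 on C6. The left-hand side of each reaction is an enone, and the right-hand side is a dienol with the former H6 on O4. In both reactions the right-hand side has the new bond H6-O4, and H6-C6 is gone. Of the bonds present on both sides, C6-C2 rises to a double bond and C9-C8 rises to a double bond, while C2-C9 drops to a single bond and C8-O4 drops to a single bond. The one group that is changed stands on C2. The 2-pyridyl member has a pyridine ring there, joined through the ring carbon next to the ring nitrogen; the methoxy member has an oxygen bearing a methyl group. On the left-hand side this group is attached to a carbon of the C2-C9 double bond, and on the right-hand side to a carbon of the C6-C2 double bond. On either side it stands directly on an atom whose bonds change.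

Gas phase and electronic energy are common to the four reaction energies; reactants and products keep the structures optimised at B3LYP-D3(BJ)/def2-SVP, at whichever level their energy is computed; either member's reaction energy is a difference between the reactant and the product, each at its lowest located minimum: right-hand side less left-hand side; which member has the lower, that is the more negative, reaction energy is said only for differences above 1.0 kcal/mol.

The 2-pyridyl member's reaction energy at B3LYP/def2-SVP amounts to 6.5 kcal/mol, the methoxy member's to 9.5 kcal/mol; the two differ by 3.0 kcal/mol, with the 2-pyridyl member the lower.

The 2-pyridyl member has a reaction energy of 5.7 kcal/mol at B3LYP-D3(BJ)/def2-SVP, the methoxy member one of 9.4 kcal/mol: a difference of 3.7 kcal/mol, and the 2-pyridyl member lies lower.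

The difference, the methoxy member's reaction energy less the 2-pyridyl member's, is what a formal exchange would cost or give: the methoxy member's reaction forwards together with the 2-pyridyl member's backwards.

On going from B3LYP/def2-SVP to B3LYP-D3(BJ)/def2-SVP the reaction energy of the 2-pyridyl member shifts by -0.8 kcal/mol, the one of the methoxy member by -0.1 kcal/mol; that takes the difference from +3.0 kcal/mol to +3.7 kcal/mol: a change of 0.7 kcal/mol.

For 75 pairs from 67 reactions of the class, the median sizes are 0.4 kcal/mol for the shift of a reaction energy and 0.4 kcal/mol for the change of a difference; in eight pairs out of ten the change stays at 1.0 kcal/mol or less; for the 49 pairs that can be ranked at B3LYP/def2-SVP, the ranking at B3LYP-D3(BJ)/def2-SVP is the same in 34, reversed in none and too close to call in 15; this pair was itself counted.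

For one more pair from the class, take the difference at B3LYP-D3(BJ)/def2-SVP to be its value at B3LYP/def2-SVP: within 1.0 kcal/mol of that value eight times out of ten; in 34 of the 49 ranked pairs the lower member stays the same; in this class one reaction energy alone shifts no more than a difference changes: 0.4 kcal/mol against 0.4 kcal/mol in the median; whether either level is right in itself, these counts do not say.

The rule, applied to this pair, misses by 0.7 kcal/mol, within the 1.0 kcal/mol allowed; at B3LYP/def2-SVP as at B3LYP-D3(BJ)/def2-SVP, the lower reaction energy belongs to the 2-pyridyl member.

How often such an estimate holds was counted on some computed cases of the class; for further cases it may hold less often.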